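`C[C:4](=[O:9])[C:10](c1ccco1)=[C:8]=[O:6].C[CH:2]=[O:5]>>C[C:4]1=[C:10](c2ccco2)[C:8](=[O:6])[O:5][C@H:2](C)[O:9]1`

`C[C:4](=[O:9])[C:10](c1ccccn1)=[C:8]=[O:6].C[CH:2]=[O:5]>>C[C:4]1=[C:10](c2ccccn2)[C:8](=[O:6])[O:5][C@H:2](C)[O:9]1`

The pair shown is made of two reactions of a single class: from left to right as drawn, a [4+2] cycloaddition of an alpha-oxoketene with a carbonyl compound to a 1,3-dioxin-4-one each time.

The two structures differ at a single position: the group on C10 is a 2-furyl ring in the 2-furyl member and a 2-pyridyl ring in the 2-pyridyl member. The first is a five-membered ring with oxygen beside the point of attachment, the second a six-membered ring with nitrogen beside it. The left-hand side of each reaction holds two separate molecules. One is the ketene, in which C10 is double-bonded to C8 and C8 to O6, and C10 also bears an acetyl group with C4 as its carbonyl carbon and O9 as its oxygen. The other is acetaldehyde, with C2 as its carbonyl carbon and O5 as its oxygen. The right-hand side of each reaction holds one molecule, a six-membered ring running O9, C4, C10, C8, O5, C2 and back to O9. Two new bonds stand there: O9-C2 forms and C8-O5 forms. C4-C10 rises to a double bond. O9-C4 drops to a single bond, C10-C8 drops to a single bond, and C2-O5 drops to a single bond. The varied group sits on C10 on both sides, an atom of both C4-C10 and C10-C8. On the right-hand side C10 is a ring atom, and the group lies next to C4 and C8 and further off from O9, O5 and C2.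

A reaction energy is, for both members, the difference between the separate, relaxed molecules of the two sides, left-hand side subtracted from right-hand side; lower means more negative or less positive, and a lower member is named only where the two differ by more than 1.0 kcal/mol; the reaction energies compared are electronic ones, for the gas phase; at neither level is a structure relaxed again: reactants and products stand as optimised at B3LYP-D3(BJ)/def2-SVP.

Taken at B3LYP-D3(BJ)/def2-SVP, the reaction energy is -36.6 kcal/mol in the 2-furyl member's case and -32.7 kcal/mol in the 2-pyridyl member's; the 2-furyl member's reaction energy is the lower of the two, by 3.9 kcal/mol.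

At B3LYP-D3(BJ)/def2-TZVP the reaction energy of the 2-furyl member is -28.4 kcal/mol and that of the 2-pyridyl member -24.9 kcal/mol; the two differ by 3.5 kcal/mol, with the 2-furyl member the lower.

The difference, the 2-pyridyl member's reaction energy less the 2-furyl member's, is what a formal exchange would cost or give: the 2-pyridyl member's reaction forwards together with the 2-furyl member's backwards.

The step from B3LYP-D3(BJ)/def2-SVP to B3LYP-D3(BJ)/def2-TZVP changes the reaction energy of the 2-furyl member by +8.2 kcal/mol and that of the 2-pyridyl member by +7.8 kcal/mol: the difference goes from +3.9 kcal/mol to +3.5 kcal/mol, a change of 0.4 kcal/mol.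

The count for this class covers 824 pairs built from 468 reactions: the median sizes are 7.5 kcal/mol for the shift of a reaction energy and 0.5 kcal/mol for the change of a difference; in eight pairs out of ten the change stays at 1.0 kcal/mol or less; a lower member can be named at B3LYP-D3(BJ)/def2-SVP in 551 pairs: at B3LYP-D3(BJ)/def2-TZVP the same member is lower in 502, the other in none, and the call is too close in 49; this pair was itself counted.

Looking ahead to the next pair of this class, take the difference as it stands at B3LYP-D3(BJ)/def2-SVP and use that value at B3LYP-D3(BJ)/def2-TZVP: eight pairs out of ten stay within 1.0 kcal/mol; the ranking is kept in 502 of 551 ranked pairs; for a single reaction energy the median shift is 7.5 kcal/mol, two times the difference's 0.5 kcal/mol or more; whether either level is right in itself, these counts do not say.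

In this pair the difference changes by 0.4 kcal/mol, within the rule's 1.0 kcal/mol; the ranking is the same both times: the 2-furyl member lies lower at B3LYP-D3(BJ)/def2-SVP and at B3LYP-D3(BJ)/def2-TZVP.

How often such an estimate holds was counted on some computed cases of the class; for further cases it may hold less often.

With the geometries unchanged, a better level, ωB97M-V/def2-TZVP, gives reaction energies of -34.8 kcal/mol for the 2-furyl member and -31.5 kcal/mol for the 2-pyridyl member.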